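Let us start with what the forecaster could see, and what it could not. It could see the two structures, the bonds that change, the level and the medium, and it could see no number of the calculation. We put the step on the board as `C[CH:1](C)[C:6](=O)/[C:5](N)=[CH:9]/N>>C[CH:1](C)[C:5]1(N)[C:6](=O)[CH:9]1N`. On the left, C6 is a carbonyl carbon that carries the isopropyl group through C1. Its other neighbour is C5, which bears an amino group and a double bond to C9, and C9 bears the second amino group. On the right, C1 sits on C5, and C5, C6 and C9 make a three-membered ring with the ketone at C6. Two bonds form and one breaks: C1-C5 and C6-C9 are the new bonds, C1-C6 is lost, and C5-C9 drops to a single bond.

Now we follow the forecaster from those drawings. The forecaster reasoned that the step gives up the conjugation between the carbonyl and the enamine. It reasoned that the shift of the alkyl group should be disfavoured because the amino group should make C5 electron-rich. The forecaster assumed that the carbonyl carbon would pay again for closing a three-membered ring. The forecaster concluded that this process would have no good low-energy pathway. It expected the product to lie substantially uphill, and it reasoned that such a step should have a transition state resembling the product. The forecaster pictured C1 bridging between C5 and C6, and it expected C1-C5 to be the longer of the two forming bonds for that reason. It expected C6-C9 to be the shorter one, since the closure between those two carbons should be geometrically well on its way.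

With that on the board, we turn to the energies. For everything that comes, what follows is electronic energy at ωB97M-V/def2-TZVP on geometries from B3LYP-D3(BJ)/def2-SVP in the gas phase wherever nothing else is named, with each barrier counted from the minimum at the reactant end of the path. How high is the climb from the open structure? The calculation gives a barrier of 88.4 kcal/mol in electronic energy above the minimum at the reactant end of the path at ωB97M-V/def2-TZVP//B3LYP-D3(BJ)/def2-SVP in the gas phase. The blind forecast of 72.0 kcal/mol for the barrier in electronic energy above the minimum at the reactant end of the path at ωB97M-V/def2-TZVP//B3LYP-D3(BJ)/def2-SVP in the gas phase was 16.4 kcal/mol too low. Between the two structures on the board we then have a reaction energy of 38.2 kcal/mol in electronic energy between the minima at the two ends of the path at ωB97M-V/def2-TZVP//B3LYP-D3(BJ)/def2-SVP in the gas phase.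

Next we look at the geometry of the saddle point, one bond at a time, and we take the bond to the migrating carbon to begin with. The optimised structure has C1-C5 measuring 2.25 Å at the transition state. The forecast of 2.05 Å for C1-C5 was 0.20 Å too short. Across the ring closure we find C6-C9 measuring 1.56 Å. The forecast of 1.95 Å for C6-C9 was 0.39 Å too long. For comparison with the finished ring, the product has C1-C5 measuring 1.53 Å at the product end of the path and C6-C9 measuring 1.48 Å. The bond that is being given up goes from C1-C6 measuring 1.54 Å at the reactant end of the path to C1-C6 measuring 1.89 Å at the transition state.

How far has each bond come, then? We need one more convention for that question: charges are IAO charges and bond orders are Wiberg bond orders in the IAO basis, at B3LYP-D3(BJ)/def2-SVP. In the computed structure we read C1-C5 with a bond order of 0.24 at the transition state, C6-C9 with a bond order of 0.82 and C1-C6 with a bond order of 0.48. Measured against both ends of the path, C1-C5 has made 24% of its change in bond order, and C6-C9 has made 86% of its change in bond order. For the bond being given up, C1-C6 has made 51% of its change in bond order, and on average the three forming and breaking bonds stand at 54% of their change in bond order. The blind forecast that the transition state would be late does not hold: the saddle point is central.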